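The drawing comes first: `c1c2[nH]c(c(/C=C/C(/[CH:4]=[CH:7]/c3cc4c(cccc4)[nH]c3=O)=O)cc2ccc1)=O.[CH:8]1=[CH:1]C[CH:6]=[CH:3]1>>[C@@H:6]12[C@@H:4]([C@H:7]([C@H:1](C2)[CH:8]=[CH:3]1)c1cc2ccccc2[nH]c1=O)C(=O)/C=C/c1c([nH]c2ccccc2c1)=O`. The substrate has a ketone carbonyl with a carbon-carbon double bond on each side, and each of those double bonds carries the same fused ring system, which holds a ring nitrogen bearing hydrogen next to a ring carbonyl. The double bond that reacts joins C4 and C7. C4 sits next to the ketone carbonyl, and C7 carries one of the fused ring systems. The second alkene arm of the substrate stands unchanged in the product. The cyclopentadiene is a five-membered ring. Its alkene carbons run C1, C8, C3, C6, and a methylene carbon joins C1 to C6. In the product C7 is bonded to C1 and C4 to C6. C4-C7 turns into a single bond, as do C1-C8 and C3-C6, and C8-C3 becomes a double bond.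

This is a Diels-Alder reaction.

The forecaster was shown the structures, the changing bonds, the method and what was asked, but no number. The forecaster reasoned that the ketone pulls electron density out of the alkene, which would make C7 the electrophilic end. The forecaster expected C4 to carry less of the acceptor orbital, so C7-C1 should run ahead of C4-C6. The forecaster thought the ring on C7 would donate some density into the alkene and reduce that imbalance. In the gas phase the imbalance was expected to stay limited, with nothing to polarize the ketone. The forecaster expected C7-C1 to be the shorter of the two at the saddle point. The forecaster reasoned that this alkene should need more energy than a plain enone, because the reacting alkene must give up its extended conjugation. The forecaster also thought the second arm would dilute the activation by the carbonyl. The forecaster reasoned that contact between the cyclopentadiene and the flat ring system should stabilize the reactant side, and that part of this contact should persist at the transition state. It guessed a length for each new bond and a height for the barrier from these arguments.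

The source of both geometries and energies is OrbMol v2, a neural network potential. The potential imitates ωB97M-V/def2-TZVPD. Geometries and energies both carry a correction from a small network taught on related steps at the potential's target DFT level. Gas-phase electronic energy is meant, counted from the complex of the two partners.

Bonds come first here, at the transition state. Bond orders (Wiberg) and charges were computed with GFN2-xTB. The substrate's reacting alkene shows a bond order of 1.41 for C4-C7 at the transition state. Around the cyclopentadiene ring the same picture has a bond order of 1.44 for C1-C8, a bond order of 1.41 for C8-C3 and a bond order of 1.45 for C3-C6. The new bonds in that picture show a bond order of 0.33 for C7-C1 and a bond order of 0.30 for C4-C6.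

Distances are what a chemist can picture most easily. The new bonds in the product show C7-C1 of length 1.57 Å at the path's product end and C4-C6 measuring 1.58 Å in the path's last minimum. The saddle point has C7-C1 of length 2.17 Å. The guess of 2.13 Å for C7-C1 ended up 0.04 Å too short. Its partner bond in that picture shows a C4-C6 length of 2.24 Å in the transition structure. The forecast of 2.33 Å for C4-C6 was 0.09 Å too long.

Energy is the remaining question. The step as a whole comes with an energy change of -20.5 kcal/mol, between the path's two minima. The reactants face a 17.9 kcal/mol barrier. The blind forecast of 19.0 kcal/mol for the barrier lay 1.1 kcal/mol too high. Just one starting arrangement and conformer of the partners was followed. The carbonyl group on the alkene lies away from the diene (exo), and the other approach is not told here.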